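Start with what sits around the reacting atoms in the drawing: `C[C@H:3]1C[NH:1][C:6](=O)[O:9]1>>C[C@H:3]1C[NH:1]1.O=[C:6]=[O:9]`. In this step, as in every member of its class, a carbon-nitrogen bond forms, a carbon-nitrogen bond breaks, a carbon-oxygen bond breaks and a carbon-oxygen single bond becomes a double bond; the members are steps that start from one molecule, all from two public data sets and recomputed here. For the class it counts which bonds change and which of them share an atom, nothing else in the molecule; no member has more than 10 non-hydrogen atoms. The starting molecule is a cyclic carbamate, a five-membered ring made of C3, a methylene carbon, N1, C6 and O9. C3 carries a methyl group and one hydrogen and is a stereocentre; its ring neighbours are the methylene carbon and O9. N1 carries one hydrogen and stands between the methylene carbon and C6. C6 is the carbonyl carbon: it bears a doubly bonded oxygen and is joined to N1 and O9. O9 links C6 to C3. Four bonds change in this one step. C3-O9 breaks, N1-C6 breaks, C3-N1 forms, and C6-O9 rises to a double bond. At the saddle point C3, N1, C6 and O9 form a ring of four atoms. The product side holds two molecules. One is an aziridine, a new three-membered ring of C3, N1 and the methylene carbon, with the methyl group on C3 and a hydrogen on N1. The other is carbon dioxide, in which C6 bears two doubly bonded oxygens, one of them O9. B3LYP-D3(BJ)/def2-SVP, gas phase, for energies, geometries and harmonic frequencies alike; in this class one molecule passes through the saddle point, and both barriers count from the minimum at the reactant end of the path. Vibrations keep half a quantum each even at absolute zero: the zero-point energy; its change on the way to the saddle point goes into the barrier. -3.5 kcal/mol: that is the correction of this step, whose barrier is 72.2 kcal/mol in electronic energy and 68.7 kcal/mol with zero-point energy. The class is counted over 123 steps: their median correction is -1.9 kcal/mol, and four in five of them fall between -2.9 kcal/mol and -1.2 kcal/mol; the step told here lies under that range. With 1.9 kcal/mol taken off, the electronic barrier met the barrier with zero-point energy within 1.0 kcal/mol in at least four of five counted steps; the same serves for a further step of the class. On this step the rule predicts 70.3 kcal/mol, the calculation finds 68.7 kcal/mol, 1.6 kcal/mol away, outside the margin.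

How often such an estimate holds was counted on some computed cases of the class; for further cases it may hold less often.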